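`CC(C)[C:3]#[C:1][CH2:4][O:9][S@:2](C)=O`

Two bonds carry this step, C3-S2 and C4-O9, and we put the whole of it on the board as drawn: `CC(C)[C:3]#[C:1][CH2:4][O:9][S@:2](C)=O>>CC(C)[C:3](=[C:1]=[CH2:4])[S@@:2](C)(=O)=[O:9]`. C3-S2 forms and C4-O9 breaks. The step drawn here, read from left to right, is a [2,3] rearrangement of a propargyl sulfinate to an allenyl sulfone.

Let us read the left side slowly. C3 bears the isopropyl group and is joined by a triple bond to C1. C1 is joined to the methylene carbon C4, C4 holds O9, and O9 holds S2, which bears a methyl group and an oxo oxygen. Now the right side. S2 is bonded to C3 and keeps its methyl group and both oxygens, and O9 has left C4. O9-S2 rises to a double bond. C1-C4 rises to a double bond as well. C3-C1 is drawn triple on the left and double on the right. At the transition state the reacting atoms form a ring of five atoms: C3, C1, C4, O9 and S2.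

What do we want to know about the climb to that saddle point? How high is it? From which point do we count it? And how does the number move when the same structures go to another level of theory?

We fix the convention for the numbers on the board: energies are given in electronic energy at ωB97M-V/def2-TZVP//B3LYP-D3(BJ)/def2-SVP in the gas phase, unless something else is named, and a barrier is counted from the reactant at its lowest located minimum. Our saddle point comes out with a 33.5 kcal/mol barrier above the reactant at its lowest located minimum, in electronic energy at ωB97M-V/def2-TZVP//B3LYP-D3(BJ)/def2-SVP in the gas phase.

Now the starting point of the count. The step starts from one molecule, which leaves us with that molecule's minima to count from. The path itself ends, on its reactant side, in a minimum. That minimum is a starting point of its own. From there, the calculation gives a 33.3 kcal/mol barrier above the minimum at the reactant end of the path, in electronic energy at ωB97M-V/def2-TZVP//B3LYP-D3(BJ)/def2-SVP in the gas phase.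

Next we keep the structures and change the level at which their energies are taken. On the geometries optimised at B3LYP-D3(BJ)/def2-SVP, the saddle point's and those of the minima on both sides, the barrier in electronic energy above the reactant at its lowest located minimum in the gas phase comes to 33.6 kcal/mol at B3LYP-D3(BJ)/def2-SVP, 27.5 kcal/mol at B3LYP-D3(BJ)/def2-TZVP, 28.4 kcal/mol at PBE0-D3(BJ)/def2-TZVP, 37.2 kcal/mol at ωB97X-D/6-311+G(d,p) and 33.5 kcal/mol at ωB97M-V/def2-TZVP.

Let us take those entries one at a time, each against the level of the geometries. Set against B3LYP-D3(BJ)/def2-SVP, B3LYP-D3(BJ)/def2-TZVP//B3LYP-D3(BJ)/def2-SVP lowers the barrier, counted from the reactant at its lowest located minimum, by 6.1 kcal/mol, both in electronic energy in the gas phase. Next on the board, set against B3LYP-D3(BJ)/def2-SVP, PBE0-D3(BJ)/def2-TZVP//B3LYP-D3(BJ)/def2-SVP lowers the barrier, counted from the reactant at its lowest located minimum, by 5.2 kcal/mol, both in electronic energy in the gas phase. Then, for the third comparison, set against B3LYP-D3(BJ)/def2-SVP, ωB97X-D/6-311+G(d,p)//B3LYP-D3(BJ)/def2-SVP raises the barrier, counted from the reactant at its lowest located minimum, by 3.6 kcal/mol, both in electronic energy in the gas phase.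

Last, where does the step lead? The step has a reaction energy of -0.2 kcal/mol between the minima at the two ends of the path, in electronic energy at B3LYP-D3(BJ)/def2-SVP in the gas phase. The step shows a reaction energy of -10.9 kcal/mol between the minima at the two ends of the path, in electronic energy at ωB97M-V/def2-TZVP//B3LYP-D3(BJ)/def2-SVP in the gas phase.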